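Look at the reactant before anything else: `N#C[C:6]1(C#N)[CH2:9][N:5]1c1ccc(C2CCC2)cc1`. The molecule holds a three-membered ring of one nitrogen and two carbons. N5 carries a benzene ring with a cyclobutyl group in the para position. C6 carries two cyano groups, and C9 is a plain methylene. Now set the product beside it: `N#C[C:6]1(C#N)[CH2:9][N:5]1c1ccc(C2CCC2)cc1>>N#C[C-:6](C#N)[N+:5](c1ccc(C2CCC2)cc1)=[CH2:9]`. As drawn, from left to right, this step is a ring opening of an aziridine to an azomethine ylide. Read across the arrow and you see that C6-C9 breaks and N5-C9 rises to a double bond. The drawn product has a formal plus charge on N5 and a formal minus charge on C6.

What do you want to know about this step? How high is its barrier? What becomes of that figure when you change the kind of energy? From where do you count it? And where does the step end up relative to the reactant?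

One convention comes before any number: what follows is electronic energy at ωB97M-V/def2-TZVP on geometries from B3LYP-D3(BJ)/def2-SVP in the gas phase wherever nothing else is named, with each barrier counted from the reactant at its lowest located minimum. On that footing, the saddle point stands at a 32.1 kcal/mol barrier in electronic energy above the reactant at its lowest located minimum at ωB97M-V/def2-TZVP//B3LYP-D3(BJ)/def2-SVP in the gas phase.

Now go through the kinds of energy, one at a time. What does the zero-point energy do? Here you meet a 30.7 kcal/mol barrier in electronic energy with zero-point energy above the reactant at its lowest located minimum at ωB97M-V/def2-TZVP//B3LYP-D3(BJ)/def2-SVP in the gas phase. Going from electronic energy to electronic energy with zero-point energy at B3LYP-D3(BJ)/def2-SVP in the gas phase lowers the barrier, counted from the reactant at its lowest located minimum, by 1.4 kcal/mol.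

Next comes enthalpy. The enthalpy of activation is the difference in enthalpy between the saddle point and the reactant, with the zero-point and thermal vibrational energies of both included. For this ring opening, the calculation has a 30.7 kcal/mol barrier in enthalpy above the reactant at its lowest located minimum at ωB97M-V/def2-TZVP//B3LYP-D3(BJ)/def2-SVP in the gas phase. Going from electronic energy to enthalpy at B3LYP-D3(BJ)/def2-SVP in the gas phase lowers the barrier, counted from the reactant at its lowest located minimum, by 1.3 kcal/mol.

And free energy? The saddle point now stands at a 30.4 kcal/mol barrier in free energy (harmonic, 1 atm) above the reactant at its lowest located minimum at ωB97M-V/def2-TZVP//B3LYP-D3(BJ)/def2-SVP in the gas phase. Going from electronic energy to free energy (harmonic, 1 atm) at B3LYP-D3(BJ)/def2-SVP in the gas phase lowers the barrier, counted from the reactant at its lowest located minimum, by 1.7 kcal/mol.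

How much hangs on the treatment of the low modes? That treatment brings a 30.5 kcal/mol barrier in free energy (low modes after Grimme, 1 atm) above the reactant at its lowest located minimum at ωB97M-V/def2-TZVP//B3LYP-D3(BJ)/def2-SVP in the gas phase. What about the standard state? With the harmonic treatment you read a 30.4 kcal/mol barrier in free energy (harmonic, 1 M) above the reactant at its lowest located minimum at ωB97M-V/def2-TZVP//B3LYP-D3(BJ)/def2-SVP in the gas phase. With both choices made, you read a 30.5 kcal/mol barrier in free energy (low modes after Grimme, 1 M) above the reactant at its lowest located minimum at ωB97M-V/def2-TZVP//B3LYP-D3(BJ)/def2-SVP in the gas phase.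

From where is the barrier counted? Only one molecule reacts here, so the question of two partners never comes up. One more count remains, and there the climb comes out as a 32.1 kcal/mol barrier in electronic energy above the minimum at the reactant end of the path at ωB97M-V/def2-TZVP//B3LYP-D3(BJ)/def2-SVP in the gas phase.

Where does the step lead? The step has a 5.9 kcal/mol reaction energy in electronic energy between the minima at the two ends of the path at ωB97M-V/def2-TZVP//B3LYP-D3(BJ)/def2-SVP in the gas phase. The calculation also has a -2.1 kcal/mol reaction energy in electronic energy between the minima at the two ends of the path at B3LYP-D3(BJ)/def2-SVP in the gas phase.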